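Which bonds have to be made and broken in `CC(=O)[N-:5][N+:7](C)=[CH2:9].CO[C:6]#[CH:4]>>CO[C:6]1=[CH:4][CH2:9][N:7](C)[N:5]1C(C)=O`, and between which labelled atoms?

As drawn, from left to right, this step is a 1,3-dipolar cycloaddition of an azomethine imine to an alkyne.

Two bonds form, C9-C4 and N5-C6, and none breaks. C9-N7 drops to a single bond, and C4-C6, the triple bond of the alkyne, drops to a double bond.

What does each molecule bring to these bonds? The azomethine imine is an open chain of C9, N7 and N5. C9 is a methylene carbon, joined to N7 by a double bond. N7 carries a methyl group and the formal positive charge, and N5 carries an acetyl group and the formal negative charge. The alkyne is terminal: C4 bears one hydrogen, and C6 bears a methoxy group through its oxygen.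

What does the product look like around these atoms? It is a five-membered ring of C6, C4, C9, N7 and N5, and both of its nitrogens are neutral. The methoxy group and the acetyl group stand on adjacent ring atoms, C6 and N5, and the methylene carbon C9 lies between C4 and N7.

One level serves throughout, B3LYP-D3(BJ)/def2-SVP, and the energies are electronic; no structure was relaxed in a solvent model: each such model acts on the gas-phase geometries as they are; the zero of every barrier is the separated molecules. In the gas phase this step's barrier is 5.3 kcal/mol; in a conductor-like polarizable continuum model of toluene it is 6.2 kcal/mol: a change of +0.9 kcal/mol. Taking the 187 counted steps of the class together, the median of the shifts is +1.7 kcal/mol, and +1.0 kcal/mol to +3.0 kcal/mol is the span of eight in ten; this step is one of the counted; it lies below that span. Turning to a further step of this class, the barrier in the gas phase plus 1.7 kcal/mol serves as the estimate of the one in the conductor-like model of toluene, the margin being 1.3 kcal/mol (so far does the span reach from its median); what the margin covers is the shift's spread among the counted steps, not a model's error; at 1.3 kcal/mol the margin is over half of the median's 1.7 kcal/mol: the rule says which way the barrier shifts rather than how far. Taking this step as the case, 5.3 kcal/mol plus 1.7 kcal/mol is 7.0 kcal/mol, and the calculation in the conductor-like model of toluene has 6.2 kcal/mol; the two lie 0.8 kcal/mol apart, inside the margin; without the 1.7 kcal/mol of the rule the gap is 0.9 kcal/mol; the margin goes by the span's longer side, so a step past the end that lies nearer the median may still be inside it.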